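Every bond stays in place across this step, and the two ends carry the same drawing: `[n:8]1[c:1]([c:6](c(C)c(Nc2ccc(CC(=O)N)cc2)n1)[CH3:4])-[c:3]1[c:2](ccc[cH:9]1)[O:7]C`. The main ring has six members, two of them adjacent nitrogens, with N8 bonded to C1. Beside the other nitrogen sits a carbon bearing an amino link to a benzene ring, and opposite that link the benzene ring holds a methylene group ending in a primary amide. That whole arm stays a bystander here, as does the methyl group on the carbon next to C6. The second benzene ring joins through C3, and the single bond C3-C1 is the axis of the motion. No bond forms or breaks: this is a rotation around the bond between two aromatic rings, by way of the flat form. Next to the axis, C6 bears a methyl group, N8 is bare, C2 bears a methoxy group and C9 bears a hydrogen. The neural network potential OrbMol v2 gave the structures and energies. In the flat form C2 lines up with N8, and C9 with C6. The passage with C2 facing C6 was not computed. Keep the labels in view: O7 is the methoxy oxygen on C2, H4 sits on the methyl group of C6, and H9 sits on C9.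

The drawing leaves several things open. How far from a shared plane do the rings sit at each end? How near does O7 get to N8 during the passage, and H9 to H4? Does the axis bond stretch, and does the angle at C1 open? How tall is the barrier, and does either end lie beneath the other?

Take the shape first. The twist about C3-C1 is about 60° at the outset, 3° at the top and about 60° at the finish. The torsion C2-C3-C1-C6 is -176° at the top. At the top, where C2 meets N8, O7···N8 is down to 2.51 Å. At the top, where C9 meets C6, H9···H4 is down to 1.88 Å. The potential stands in for ωB97M-V with def2-TZVPD. The angle C3-C1-N8 reads 114° at the top, against 115° at the outset and 114° at the finish. At the top C3-C1 reads 1.51 Å; it is 1.49 Å at the outset and 1.49 Å at the finish.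

Now the energies. The scale is gas-phase electronic energy, from the first minimum. The path from the outset to the top costs a barrier of 17.3 kcal/mol. The barrier comes from one initial conformer. Then comes the comparison of the two ends. The end minus the start is 0.1 kcal/mol, too little to call one the lower.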